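`N#CC[C:9](=[O:6])[CH:3]=[C:7]=[O:4].C[CH:8]=[O:2]>>C[C@H:8]1[O:6][C:9](CC#N)=[CH:3][C:7](=[O:4])[O:2]1`

`N#CC[C:9](=[O:6])[CH:3]=[C:7]=[O:4].[CH2:8]=[O:2]>>N#CC[C:9]1=[CH:3][C:7](=[O:4])[O:2][CH2:8][O:6]1`

One class holds both reactions shown: taken from left to right as drawn, either one is a [4+2] cycloaddition of an alpha-oxoketene with a carbonyl compound to a 1,3-dioxin-4-one.

Both the methyl member and the hydrogen member have the same alpha-oxoketene on the left-hand side, `N#CC[C:9](=[O:6])[CH:3]=[C:7]=[O:4]`, with its ketene end at C3, C7 and O4, its ketone at C9 and O6, and the cyanomethyl chain on C9. Beside it stands the carbonyl compound: `C[CH:8]=[O:2]` in the methyl member, `[CH2:8]=[O:2]` in the hydrogen member. On the right-hand side each has one molecule with a six-membered ring: `C[C@H:8]1[O:6][C:9](CC#N)=[CH:3][C:7](=[O:4])[O:2]1` for the methyl member, `N#CC[C:9]1=[CH:3][C:7](=[O:4])[O:2][CH2:8][O:6]1` for the hydrogen member. Reading the drawings side by side, two bonds are new, O6-C8 and C7-O2. No link between two atoms is gone, but double bonds are: O6-C9 drops to a single bond, C3-C7 drops to a single bond, and C8-O2 drops to a single bond, while C9-C3 rises to a double bond. The one group that changes from member to member stands on C8: a methyl group in the methyl member, a hydrogen in the hydrogen member. It sits directly on an atom whose bonds change, on both sides: on the carbonyl carbon at left, and at right on the ring carbon between O6 and O2.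

Lower means more negative or less positive, and a lower member is named only where the two differ by more than 1.0 kcal/mol; what is compared throughout is the electronic reaction energy at B3LYP-D3(BJ)/def2-SVP; the same structures, those optimised in the gas phase, are used in both media; both reaction energies are defined alike: the difference between the separate, relaxed molecules of the two sides, with the left-hand side subtracted.

The methyl member's reaction energy in the gas phase amounts to -31.9 kcal/mol, the hydrogen member's to -34.0 kcal/mol; the difference comes to 2.1 kcal/mol, and the lower value belongs to the hydrogen member.

In a conductor-like polarizable continuum model of acetonitrile the reaction energy of the methyl member is -31.3 kcal/mol and that of the hydrogen member -34.4 kcal/mol: the hydrogen member is lower in reaction energy by 3.1 kcal/mol.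

The difference, the hydrogen member's reaction energy less the methyl member's, is itself a reaction energy: that of a formal exchange, the hydrogen member's reaction run forwards and the methyl member's run backwards.

As the medium changes, the methyl member's reaction energy shifts by +0.6 kcal/mol, the hydrogen member's by -0.4 kcal/mol; the difference between the two changes by 1.0 kcal/mol, from -2.1 kcal/mol to -3.1 kcal/mol.

Within the class (824 counted pairs from 468 reactions), the median shift of a reaction energy is 1.7 kcal/mol in size, the median change of a difference 0.5 kcal/mol; eight in ten differences change by 1.1 kcal/mol or less; of 551 pairs with a lower member in the gas phase, that member is still the lower in the conductor-like model of acetonitrile in 502, the other one in 1, and the call is too close in 48; that count includes this pair.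

For one more pair from the class, estimate the difference in the conductor-like model of acetonitrile by the one in the gas phase; eight times out of ten the two lie within 1.1 kcal/mol; of the 551 ranked pairs the ranking survives in 502; for a single reaction energy the median shift is 1.7 kcal/mol, two times the difference's 0.5 kcal/mol or more; whether the continuum model is right in itself, these counts do not say.

In this pair the difference changes by 1.0 kcal/mol, within the rule's 1.1 kcal/mol; and the hydrogen member keeps the lower reaction energy from the gas phase to the conductor-like model of acetonitrile.

How often such an estimate holds was counted on some computed cases of the class; for further cases it may hold less often.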